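You are looking at a ring of four atoms, the ring in which the bonds change at the saddle point of this step: `O=[CH:4][NH:5]O.N[CH:9]=[O:1]>>N[C@H:9]([O:1][CH:4]=O)[NH:5]O`. In this step, as in every member of its class, a carbon-nitrogen bond forms, a carbon-oxygen bond forms, a carbon-nitrogen bond breaks and a carbon-oxygen double bond becomes a single bond; the members are steps that start from two molecules, all from a public data set and recomputed here. Of a structure only the changing bonds, and which of them have an atom in common, decide on membership; 10 non-hydrogen atoms is the largest member's size.

Which atoms make up that ring? Go round it once: N5 to C4, C4 to O1, O1 to C9, C9 to N5. Two of those links are drawn in the reactants, and two are new.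

What are the two molecules? One is a formamide with a hydroxyl group on its nitrogen. Its C4 is a formyl carbon, bearing a hydrogen and a doubly bonded oxygen, and it is joined to N5, which bears a hydrogen and the hydroxyl group. The other is plain formamide. Its C9 bears a hydrogen and an amino group, and it is doubly bonded to O1.

What changes between them? N5-C4 breaks and N5-C9 forms. C4-O1 forms, and C9-O1 drops to a single bond.

And what is new in the product? The two molecules have become one. C9 is a stereocentre, bearing a hydrogen, the amino group, N5 and O1. O1 is an ester oxygen between C9 and C4, and C4 is the carbon of a formate ester.

B3LYP-D3(BJ)/def2-SVP for energies, geometries and harmonic frequencies alike, ideal gases at 298.15 K and 1 atm each; in this class two molecules meet at the saddle point, and barriers count from the separated molecules. The Gibbs free energy of activation is the electronic barrier plus the changes in zero-point energy and thermal enthalpy, plus the entropy term, which is minus the temperature times the change in entropy. For this step the calculation gives 33.3 kcal/mol in electronic energy and 48.3 kcal/mol in free energy: its correction is +15.0 kcal/mol. The entropy term alone comes to +14.2 kcal/mol: at the saddle point two molecules move as one unit, and free motion has turned into vibration. Four in five of 120 counted steps of the class show a correction from +11.8 kcal/mol to +15.4 kcal/mol, median +14.0 kcal/mol; this step's correction lies inside that range. With only the electronic barrier of a further step in hand: add 14.0 kcal/mol, keep 2.2 kcal/mol as margin; at least four of five counted steps lay inside. Tried on this step: 33.3 kcal/mol and 14.0 kcal/mol add up to 47.3 kcal/mol; the calculation gives 48.3 kcal/mol: 1.0 kcal/mol off, inside the margin.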